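Which groups sit on the reacting atoms of `[F:9][C:3][Cl:2].C[SiH:4](C)c1cccc(C#N)c1>>C[Si:4](C)(c1cccc(C#N)c1)[C@H:3]([F:9])[Cl:2]`? Two molecules stand on the left. The first, `[F:9][C:3][Cl:2]`, is a carbene of one carbon atom: C3 carries the halogens F9 and Cl2, has two bonds as drawn and bears no hydrogen. The second, `C[SiH:4](C)c1cccc(C#N)c1`, is a hydrosilane: Si4 carries H4, two methyl groups and a benzene ring, and that ring bears a cyano group meta to silicon.

The step drawn here, read from left to right, is an insertion of a singlet carbene into the Si-H bond of a hydrosilane.

What stands on the right? One molecule, `C[Si](C)(c1cccc(C#N)c1)[C@H](F)Cl`, a silane in which the carbon of the carbene is a substituent on silicon. No atom carries a formal charge on either side.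

Which bonds are new on the product side? Two bonds form, and both end at C3. C3-Si4 forms between the carbene carbon and silicon. C3-H4 forms between that same carbon and the hydrogen.

Which bond is gone? One bond breaks: Si4-H4. The reactant side has H4 on silicon, and the product side has it on carbon.

What has become of C3 as drawn? It has two bonds on the reactant side and four on the product side. The four atoms bonded to it in the product are all different. C3 is a stereocentre, drawn in one configuration.

Energies, geometries and harmonic frequencies alike come from B3LYP-D3(BJ)/def2-SVP, gas phase; the class is one in which two molecules become one; both reaction energies are taken between the separate, relaxed molecules of the two sides, the reactant side's energy being taken off the product side's; each species counts as an ideal gas at 1 atm, 298.15 K; what is called the entropy term is minus the temperature times the change of entropy: plus where entropy is lost, minus where it is gained.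

The correction of this step is +17.4 kcal/mol: its reaction energy is -75.4 kcal/mol in electronic energy and -58.0 kcal/mol in free energy.

The entropy term alone comes to +13.1 kcal/mol: the product is one molecule where two moved and turned freely, and that motion is now vibration; zero-point energy and thermal enthalpy account for the other +4.3 kcal/mol of the correction.

Taking every class together, over 30,148 computed steps in which two molecules become one, none larger than 28 non-hydrogen atoms, the median of the corrections is +18.1 kcal/mol and four in five fall between +16.0 kcal/mol and +19.8 kcal/mol; for a step whose class is not counted, that gives the rule by the count of molecules: electronic reaction energy plus 18.1 kcal/mol, margin 2.1 kcal/mol. The margin is too narrow for some kinds of joining, though, whose correction is only about 15 kcal/mol.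

Narrowed to this class (41 counted steps) the median correction is +16.6 kcal/mol and four in five fall between +15.4 kcal/mol and +18.3 kcal/mol; the step told here stands inside that range.

On a further step of the class the estimate of the reaction energy in free energy is its electronic reaction energy plus 16.6 kcal/mol, with a margin of 1.7 kcal/mol, the greatest distance from the median inside that range; at least four in five of the counted steps lie within it; both margins are on the correction between the two kinds of energy, neither on the level's own error.

Here the rule by the count of molecules yields -57.3 kcal/mol and the calculation -58.0 kcal/mol: a gap of 0.7 kcal/mol, inside that rule's margin of 2.1 kcal/mol.

The class's rule, worked likewise: -75.4 kcal/mol plus 16.6 kcal/mol gives -58.8 kcal/mol, and that lies 0.8 kcal/mol from the computed -58.0 kcal/mol, inside the class's margin of 1.7 kcal/mol; on this step the rule by the count of molecules is the closer of the two.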